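Notes to self on a four-centre addition. What the forecaster could see: the two reactants `C[CH:1]=[C:4](O)O` and `C=[CH:6][O:5]N`, the product `C=[CH:6][CH:1](C)[C:4](O)(O)[O:5]N`, the list of bonds that change, and the method. What it could not see: any length, bond order, charge or energy from the calculation.

Reading the drawings myself. C1 and C4 are the two carbons of the double bond in the one reactant; C1 carries a methyl group and C4 carries two hydroxyl groups. In the other reactant C6 is the vinyl carbon bonded to O5, and O5 carries the amino group. In the product C1-C6 is a new bond, C4-O5 is a new bond, and C6-O5 is lost. C4-C1 drops to a single bond. So two bonds form and one breaks, and the product is one open-chain molecule. The reacting atoms C1, C4, O5 and C6 form a ring of four atoms at the transition state.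

Now the reasoning of the forecast. The forecaster reasoned that the two hydroxyl groups on C4 polarise the double bond, that C1 would be the nucleophilic carbon and that C4 could take up positive charge. It reasoned that the amino group on O5 should weaken the bond from C6 to O5, so that O5 could leave with its electron pair. The forecaster pictured C1 attacking C6 while O5 would shift over to C4. The forecaster judged a four-centre arrangement that breaks a vinylic carbon-oxygen bond to be unfavourable in its orbitals, and it thought that the hydroxyl and amino groups would compensate only in part. From this it expected a high barrier. The forecaster argued that a pi bond and a sigma bond are traded for two sigma bonds, so the energy change should be small or mildly negative. On that ground it expected a central transition state. For the two forming bonds it expected lengths well beyond full bonds, with both atom pairs clearly engaged.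

The saddle point and the energies are the RGD1 data set's: electronic energies at B3LYP-D3/TZVP in the gas phase, each side as the set optimised it, each molecule on its own. The set assigned the saddle point to this reaction with a trained classifier and reports no path followed from it at a DFT level. Bond orders (Wiberg, IAO basis) and IAO charges are ours, at B3LYP-D3(BJ)/def2-SVP on the set's geometries.

I take the geometry of the four-membered ring bond by bond. The optimised saddle point has C1-C6 at 1.68 Å at the transition state. On that carbon-carbon distance, the forecast of 2.15 Å for C1-C6 came out 0.47 Å too long. The bond order goes with the length: the analysis gives C1-C6 with a bond order of 0.77.

The other forming bond comes out as C4-O5 at 2.16 Å. The forecast of 2.05 Å for C4-O5 came out 0.11 Å too short, which counts as a hit. Side by side in bond order, the bond order of C4-O5 at the transition state, 0.22, is smaller than that of C1-C6, 0.77.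

Next the breaking bond. The saddle point shows C6-O5 at 1.66 Å at the transition state and C6-O5 with a bond order of 0.60. The former double bond appears as C4-C1 with a bond order of 1.11.

How far has each bond come? For the two forming bonds, C1-C6 has made 76% of its change in bond order, and C4-O5 has made 24% of its change in bond order. For the breaking one, C6-O5 has made 43% of its change in bond order. Averaged, the three forming and breaking bonds have made 48% of their change in bond order on average. The analysis also assigns a synchronicity of 0.70 at the transition state. Where that puts the saddle point between the two sides: the blind forecast that the transition state would be central holds: this is a central transition state.

Energies to finish. The calculation finds a reaction energy of -28.6 kcal/mol. At this level, that is further downhill than the small or mildly negative change the forecaster expected. For the way back there is a 79.3 kcal/mol reverse barrier above the product. In the forward direction the climb is a barrier of 50.8 kcal/mol above the separate reactants. Set against that number, the blind forecast of 42.0 kcal/mol for the barrier came out 8.8 kcal/mol too low.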